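The forecaster thought of a fragmentation at the sight of the structures: one molecule would fall apart into two. The reaction as drawn is `C=[CH:9][C:5](=O)[NH:3]C>>C[N:3]=[C:5]=O.C=[CH2:9]`. In the reactant `C=[CH:9][C:5](=O)[NH:3]C`, H3 is bonded to N3, and the carbonyl carbon C5 is bonded to both N3 and C9. A methyl group stands on N3, and C9 belongs to the alkene. The products are `C[N:3]=[C:5]=O` and `C=[CH2:9]`. C9-H3 forms, N3-H3 breaks, C5-C9 breaks, and N3-C5 rises to a double bond.

What path does the hydrogen have? The reacting atoms H3, N3, C5 and C9 form a ring of four atoms at the transition state. The forecaster reasoned that the hydrogen could not lie on the line between N3 and C9. It argued that the orbitals would be poorly aligned for a concerted, allowed shift. The forecaster expected a hard climb through so tight a ring. It judged that the methyl group would be a spectator. It thought that the carbonyl group would help only modestly. That help should come from a more acidic bond at N3 and a steadier isocyanate fragment.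

Which end of the path should the transition state resemble? The forecaster reasoned that the step would cost energy overall. It argued that a carbon-carbon and a nitrogen-hydrogen bond would be traded for a carbon-hydrogen bond and the cumulated isocyanate linkage. It assumed that the alkene fragment would bring no special stabilisation. The forecaster inferred that an endothermic step through a four-atom ring should have a product-like transition state. The forecaster pictured C5-C9 largely broken, and it pictured the hydrogen already closer to C9 than to N3. The forecaster concluded that the transition state would be late. The forecaster guessed one figure for the barrier, and it guessed one length each for C9-H3 and N3-H3.

Is there a stopping point on the way from the amide to the two fragments? The path runs in one stage.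

How high is the climb? Unless something else is named, an energy here is an electronic energy at ωB97M-V/def2-TZVP on geometries from B3LYP-D3(BJ)/def2-SVP in the gas phase, and a barrier is counted from the minimum at the reactant end of the path. The calculation gives an 80.0 kcal/mol barrier in electronic energy above the minimum at the reactant end of the path at ωB97M-V/def2-TZVP//B3LYP-D3(BJ)/def2-SVP in the gas phase. The blind forecast of 68.0 kcal/mol for the barrier in electronic energy above the minimum at the reactant end of the path at ωB97M-V/def2-TZVP//B3LYP-D3(BJ)/def2-SVP in the gas phase lies 12.0 kcal/mol under the calculated value. The whole change, from the amide to its two fragments, comes to a reaction energy of 17.5 kcal/mol in electronic energy between the minima at the two ends of the path at ωB97M-V/def2-TZVP//B3LYP-D3(BJ)/def2-SVP in the gas phase.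

Where does the hydrogen stand on its way across the ring? The bond it leaves begins as N3-H3 at 1.01 Å at the reactant end of the path. The optimised structure of the transition state has N3-H3 at 1.51 Å at the transition state. The forecast of 1.45 Å for N3-H3 is 0.06 Å shorter than the calculated value and counts as a hit.

And on the receiving side? The new bond appears as C9-H3 at 1.25 Å. The forecast of 1.35 Å for C9-H3 is 0.10 Å longer than the calculated value and counts as a hit. The path then ends with C9-H3 at 1.09 Å at the product end of the path.

What of C5-C9, the bond that breaks? Its length is C5-C9 at 1.50 Å at the reactant end of the path and then C5-C9 at 1.74 Å at the transition state.

The next question concerns the electrons. Bond orders are Wiberg bond orders in the IAO basis and charges are IAO charges, at B3LYP-D3(BJ)/def2-SVP. The nitrogen appears as N3 with a charge of -0.32 e at the reactant end of the path and then N3 with a charge of -0.42 e at the transition state. The carbon receiving the hydrogen appears as C9 with a charge of -0.17 e at the reactant end of the path and then C9 with a charge of -0.31 e at the transition state. The travelling atom itself has H3 with a charge of 0.26 e at the reactant end of the path and then H3 with a charge of 0.28 e at the transition state. The carbonyl carbon has C5 with a charge of 0.41 e at the reactant end of the path and then C5 with a charge of 0.44 e at the transition state.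

How far have the bonds come? The transition state has C9-H3 with a bond order of 0.50, N3-H3 with a bond order of 0.26 and C5-C9 with a bond order of 0.60. The remaining bond in play is N3-C5 with a bond order of 1.49. The bond order of C5-C9 at the transition state, 0.60, is larger than that of N3-H3, 0.26. C9-H3 has covered 52% of the way to its product bond order at the transition state. N3-H3 has covered 71% of the way to its product bond order. C5-C9 has covered 40% of the way to its product bond order. That bond is less broken than the forecaster pictured. N3-H3 is further along than C5-C9 at the transition state. On average the three forming and breaking bonds stand at 54% of their change in bond order at the transition state. The calculation assigns a synchronicity of 0.85 at the transition state.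

That leaves the position of the transition state along the path. The blind forecast that the transition state would be late does not hold: the transition state is central.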